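Question: for the cycloaddition `Br[c:7]1[cH:5][cH:4]o[cH:9]1.COC(=O)[C:3](Cl)=[CH2:6]>>COC(=O)[C@:3]1(Cl)[C@@H:9]2O[C@@H:4]([CH:5]=[C:7]2Br)[CH2:6]1`, what does the phrase "the barrier" stand for, and how many correct values does one saddle point carry?

Answer. Begin with the groups around the reacting atoms. In `Br[c:7]1[cH:5][cH:4]o[cH:9]1` the ring is five-membered, with an oxygen atom between C4 and C9. C7 carries the bromine atom and is bonded to C9, while C5 carries a hydrogen atom and is bonded to C4. In `COC(=O)[C:3](Cl)=[CH2:6]` C3 bears both the chlorine atom and the methyl ester group, and C6 is an unsubstituted methylene end. Two new bonds are needed: C4-C6 forms and C9-C3 forms. Inside the ring, C5-C7 rises to a double bond, C4-C5 drops to a single bond and C7-C9 drops to a single bond. In the alkene, C6-C3 drops to a single bond. The reacting atoms form a ring of six atoms at the transition state, which is exo, and the product `COC(=O)[C@@:3]1(Cl)[CH2:6][C@@H:4]2[CH:5]=[C:7](Br)[C@H:9]1O2` keeps the oxygen atom as a bridge between C4 and C9.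

How high does this saddle point lie, and above what? A convention has to come before any value: the level is ωB97M-V/def2-TZVP//B3LYP-D3(BJ)/def2-SVP in the gas phase and the energies are given in electronic energy, unless something else is named; a barrier is counted from the separated molecules. Under that convention the calculation finds a barrier of 19.1 kcal/mol in electronic energy above the separated molecules at ωB97M-V/def2-TZVP//B3LYP-D3(BJ)/def2-SVP in the gas phase.

From where else can the climb be counted? For the second starting point, the same saddle point has a barrier of 25.1 kcal/mol in electronic energy above the complex of the two partners at ωB97M-V/def2-TZVP//B3LYP-D3(BJ)/def2-SVP in the gas phase. How far apart do the two zeros lie at the level that supplied the geometries? There, counted from the complex of the two partners the barrier in electronic energy at B3LYP-D3(BJ)/def2-SVP in the gas phase is 8.6 kcal/mol higher than counted from the separated molecules. One caution: in a basis of this size each partner borrows the other's basis functions once the two are close, which lowers the complex and the transition state by a few kcal/mol against the separated molecules (basis-set superposition).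

What happens to the value when the geometries are kept and the level alone is exchanged? Side by side, keeping the structures of the saddle point and of the minima on both sides as B3LYP-D3(BJ)/def2-SVP gave them, the barrier in electronic energy above the separated molecules in the gas phase is 13.9 kcal/mol at B3LYP-D3(BJ)/def2-SVP, 13.8 kcal/mol at B3LYP-D3(BJ)/6-31G(d), 10.6 kcal/mol at PBE0-D3(BJ)/def2-SVP, 21.3 kcal/mol at ωB97X-D/def2-TZVP and 19.1 kcal/mol at ωB97M-V/def2-TZVP. Each of these can be read as a shift against the level of the geometries. For the other basis with the same functional, set against B3LYP-D3(BJ)/def2-SVP, B3LYP-D3(BJ)/6-31G(d)//B3LYP-D3(BJ)/def2-SVP moves the barrier, counted from the separated molecules, by 0.1 kcal/mol, which counts as about the same, both in electronic energy in the gas phase. For the second functional in the same basis, set against B3LYP-D3(BJ)/def2-SVP, PBE0-D3(BJ)/def2-SVP//B3LYP-D3(BJ)/def2-SVP lowers the barrier, counted from the separated molecules, by 3.3 kcal/mol, both in electronic energy in the gas phase. For one of the two levels with the triple-zeta basis, set against B3LYP-D3(BJ)/def2-SVP, ωB97X-D/def2-TZVP//B3LYP-D3(BJ)/def2-SVP raises the barrier, counted from the separated molecules, by 7.4 kcal/mol, both in electronic energy in the gas phase.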